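`C[C:5](=O)[O:2]/[C:6](C)=[N:7]/c1cccnc1>>C[C:5](=O)[N:7](c1cccnc1)[C:6](C)=[O:2]`

`COC/[N:7]=[C:6](\C)[O:2][C:5](C)=O>>COC[N:7]([C:6](C)=[O:2])[C:5](C)=O`

Each of the two reactions drawn here, read from left to right, is a Mumm rearrangement.

Both reactions share one reacting core. In the 3-pyridyl member and in the methoxymethyl member alike, the reactant is an isoimide: the carbonyl carbon C5 of an acetyl group is bonded to O2, O2 is bonded to C6, and C6 carries a methyl group and a double bond to N7. O2 and N7 therefore stand on the same carbon, and C5 is attached at the oxygen end of that unit. In both reactions N7-C5 forms and O2-C5 breaks, which carries the acetyl group from oxygen to nitrogen. C6-O2 rises to a double bond, and C6-N7 drops to a single bond. The one group that differs is the substituent on N7, an atom that gains a bond in the reaction, and the group itself has no drawn bond that forms or breaks. In the 3-pyridyl member N7 is bonded to a carbon of a pyridine ring, with one further ring carbon between that position and the ring nitrogen. In the methoxymethyl member N7 is bonded to a methylene carbon, which is bonded to the oxygen of a methoxy group. Each product is an imide: N7 bears two acetyl groups, one containing C5 and the other containing C6 and O2, and keeps its substituent from the reactant.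

For either member a barrier is the height above the reactant at its lowest located minimum; the level B3LYP-D3(BJ)/def2-SVP and the gas phase apply to every barrier here; which barrier is the lower is said only for gaps over 1.0 kcal/mol; both kinds of energy rest on the geometries computed at B3LYP-D3(BJ)/def2-SVP, and the harmonic frequencies are computed there too; for the free energies every molecule counts as an ideal gas at 1 atm and 298.15 K. In electronic energy, the 3-pyridyl member has a barrier of 17.6 kcal/mol and the methoxymethyl member one of 16.4 kcal/mol; the gap is 1.2 kcal/mol, and the lower barrier is the methoxymethyl member's. The barriers in free energy are 18.3 kcal/mol for the 3-pyridyl member and 17.1 kcal/mol for the methoxymethyl member; between the two lies a gap of 1.2 kcal/mol, the methoxymethyl member being the lower. From electronic energy to free energy the 3-pyridyl member's barrier moves by +0.7 kcal/mol and the methoxymethyl member's by +0.7 kcal/mol: taken as the methoxymethyl member's barrier less the 3-pyridyl member's, the gap is -1.2 kcal/mol before the change and after, the same to the tenth. Among 136 counted pairs that 109 reactions of the class form, barriers move by 0.2 kcal/mol in the median, gaps by 0.3 kcal/mol, each taken without its sign; in eight of ten pairs the gap moves by 0.6 kcal/mol at most; of the 70 pairs whose gap is called in electronic energy, the order in free energy is the same in 66, the reverse in none and too close to call in 4; this pair is among those counted. When a further pair of the class is taken up, the gap in free energy is estimated as the gap in electronic energy, plus or minus 0.6 kcal/mol in eight cases of ten; the barriers themselves move no further in this class: 0.2 kcal/mol in the median against 0.3 kcal/mol; the 0.6 kcal/mol comes from the spread of the gaps' moves and says nothing of the error of the harmonic treatment. This pair's own move of the gap, 0.0 kcal/mol, lies within the 0.6 kcal/mol that covers eight cases of ten; and the order stands: the lower barrier is the methoxymethyl member's in electronic energy and in free energy.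

How often such an estimate holds was counted on some computed cases of the class; for further cases it may hold less often.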